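What exactly changes in this step, bond by bond, and how high is its barrier?

Let us begin with what sits at the reacting atoms. In `COC(=O)[CH:7]=[N+:4]=[N-:9]`, C7 carries one hydrogen and a methyl ester group, whose carbonyl carbon is bonded directly to C7. C7 is also the carbon end of the diazo group, with N4 in the middle and N9 at the terminus. As drawn, N4 bears a formal positive charge and N9 a formal negative charge. In `C[CH:5]=[S:8]`, C5 carries one hydrogen and a methyl group, and S8 is bonded to C5 alone, through a double bond. The whole step is drawn as `COC(=O)[CH:7]=[N+:4]=[N-:9].C[CH:5]=[S:8]>>COC(=O)[C@H:7]1[N:4]=[N:9][C@H:5](C)[S:8]1`. The step drawn here, read from left to right, is a 1,3-dipolar cycloaddition of a diazo compound to a thiocarbonyl group.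

Two bonds form, and each joins one molecule to the other. C7-S8 is a new bond, between the carbon of the diazo group and the sulfur of the thiocarbonyl group. N9-C5 is the other new bond, between the terminal nitrogen and the thiocarbonyl carbon. C7-N4 drops to a single bond. S8-C5 drops to a single bond. N4-N9 is drawn as a double bond in the diazo group and in the product alike. What is new in the product is a five-membered ring of C7, N4, N9, C5 and S8, drawn with no formal charges. In that ring, C7 bears the ester group and one hydrogen, C5 bears the methyl group and one hydrogen, and both carbons are drawn as stereocentres.

Counted from the separated molecules: electronic energies, gas phase, geometries from B3LYP-D3(BJ)/def2-SVP throughout. Between B3LYP-D3(BJ)/def2-SVP and B3LYP-D3(BJ)/def2-TZVP this step's barrier moves by +2.6 kcal/mol: from 4.7 kcal/mol to 7.3 kcal/mol. Among the 30 steps of its class computed alike the median move is +2.9 kcal/mol; between +1.9 kcal/mol and +3.8 kcal/mol lie eight of ten: this step lies inside that span. What to allow for on a next step of this class computed alike: 1.0 kcal/mol around the barrier at B3LYP-D3(BJ)/def2-SVP with the class's median added, as in eight of ten or more of these steps. For this step the sum is 7.6 kcal/mol and the barrier at B3LYP-D3(BJ)/def2-TZVP 7.3 kcal/mol: 0.3 kcal/mol apart, within the allowance; taken as it is, the barrier at B3LYP-D3(BJ)/def2-SVP misses that at B3LYP-D3(BJ)/def2-TZVP by 2.6 kcal/mol; this step is one of the 30 steps counted.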